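Question: for the transfer of one oxygen atom from `C[C:7](=[O:2])[O:3][OH:5]` to `N#C/[CH:4]=[CH:10]/Cl`, how does the computed barrier differ among five levels of theory when the structures are kept the same?

Answer. The bonds come first. C4-O5 forms and C10-O5 forms, so O5 ends up bridging the two alkene carbons in a three-membered ring. O5-O3 breaks, which frees O5 from the peracid. O5-H5 breaks and H5-O2 forms, so the hydrogen passes to the oxygen that was drawn as the carbonyl oxygen. In the drawn structures C4-C10 drops to a single bond, C7-O2 drops to a single bond, and O3-C7 rises to a double bond. With labels the step is `N#C/[CH:4]=[CH:10]/Cl.C[C:7](=[O:2])[O:3][OH:5]>>N#C[C@@H:4]1[C@@H:10](Cl)[O:5]1.C[C:7]([OH:2])=[O:3]`, and the products are the epoxide `N#C[C@H:4]1[O:5][C@@H:10]1Cl` and `CC(=O)O`. C4 carries the cyano group and C10 carries the chlorine atom, on both sides of the arrow.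

The saddle point and the minima on both sides were optimised at B3LYP-D3(BJ)/def2-SVP in the gas phase; every other level enters as a single point on those structures. Two things are open. What does the change to each of the other levels do to the barrier? How high is the barrier at each of them?

A convention is needed at this point: barriers are counted from the separated molecules; unless something else is named they are given in electronic energy, in the gas phase, at B3LYP-D3(BJ)/def2-SVP.

The shifts are taken in the order of the level names, starting with the two that keep the hybrid of the optimisation. For the variant that leaves out the correction term, in electronic energy in the gas phase, the change from B3LYP-D3(BJ)/def2-SVP to B3LYP/6-31G(d)//B3LYP-D3(BJ)/def2-SVP raises the barrier, counted from the separated molecules, by 2.5 kcal/mol. With that term kept, in electronic energy in the gas phase, the change from B3LYP-D3(BJ)/def2-SVP to B3LYP-D3(BJ)/6-31G(d)//B3LYP-D3(BJ)/def2-SVP lowers the barrier, counted from the separated molecules, by 1.2 kcal/mol. Next come the two triple-zeta levels. For one of them, in electronic energy in the gas phase, the change from B3LYP-D3(BJ)/def2-SVP to PBE0-D3(BJ)/def2-TZVP//B3LYP-D3(BJ)/def2-SVP raises the barrier, counted from the separated molecules, by 5.0 kcal/mol. For the other, in electronic energy in the gas phase, the change from B3LYP-D3(BJ)/def2-SVP to ωB97M-V/def2-TZVP//B3LYP-D3(BJ)/def2-SVP raises the barrier, counted from the separated molecules, by 13.3 kcal/mol.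

Now the barriers themselves, in the same order. The starting value, at the level of the optimisation, is a barrier in electronic energy above the separated molecules at B3LYP-D3(BJ)/def2-SVP in the gas phase that comes to 20.8 kcal/mol. The single point that comes next yields a barrier in electronic energy above the separated molecules at B3LYP/6-31G(d)//B3LYP-D3(BJ)/def2-SVP in the gas phase that comes to 23.3 kcal/mol. Its partner with the correction term has a barrier in electronic energy above the separated molecules at B3LYP-D3(BJ)/6-31G(d)//B3LYP-D3(BJ)/def2-SVP in the gas phase that comes to 19.6 kcal/mol. The third single point leads to a barrier in electronic energy above the separated molecules at PBE0-D3(BJ)/def2-TZVP//B3LYP-D3(BJ)/def2-SVP in the gas phase that comes to 25.8 kcal/mol. The fourth ends the list with a barrier in electronic energy above the separated molecules at ωB97M-V/def2-TZVP//B3LYP-D3(BJ)/def2-SVP in the gas phase that comes to 34.2 kcal/mol.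

What does the step release as a whole? The calculation finds a -42.5 kcal/mol reaction energy in electronic energy between the separate, relaxed molecules of the two sides at B3LYP-D3(BJ)/def2-SVP in the gas phase. Then come a -40.9 kcal/mol reaction energy in electronic energy between the separate, relaxed molecules of the two sides at B3LYP/6-31G(d)//B3LYP-D3(BJ)/def2-SVP in the gas phase and a -40.8 kcal/mol reaction energy in electronic energy between the separate, relaxed molecules of the two sides at B3LYP-D3(BJ)/6-31G(d)//B3LYP-D3(BJ)/def2-SVP in the gas phase. The two triple-zeta single points give a -45.0 kcal/mol reaction energy in electronic energy between the separate, relaxed molecules of the two sides at PBE0-D3(BJ)/def2-TZVP//B3LYP-D3(BJ)/def2-SVP in the gas phase and a -45.1 kcal/mol reaction energy in electronic energy between the separate, relaxed molecules of the two sides at ωB97M-V/def2-TZVP//B3LYP-D3(BJ)/def2-SVP in the gas phase.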